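How far does the barrier of the step `FC(F)(F)/[CH:6]=[CH:4]/[CH:1]=[CH2:9].Clc1ccccc1[CH:5]=[O:7]>>FC(F)(F)[C@@H:6]1[CH:4]=[CH:1][CH2:9][C@H:5](c2ccccc2Cl)[O:7]1` differ from one level of theory to another?

The ring of atoms in which the bonds change runs through C9, C1, C4, C6, O7 and C5 and has six members at the saddle point, which is endo. C6 carries the trifluoromethyl group, and C5 carries the chlorophenyl group. Two bonds form, C9-C5 and C6-O7. C5-O7 drops to a single bond, as do C4-C6 and C9-C1, while C1-C4 rises to a double bond. The step drawn here, read from left to right, is a hetero-Diels-Alder reaction of a diene with a heterodienophile. The saddle point and the minima on both sides were optimised at B3LYP-D3(BJ)/def2-SVP, and each other level is a single-point calculation on those structures. The level is B3LYP-D3(BJ)/def2-SVP in the gas phase, the energies are given in electronic energy and a barrier is counted from the separated molecules, unless something else is named. Three questions stay open: what does the dispersion term do, what does each of the other levels do, and how high is the barrier at each level?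

Take the dispersion term to begin with. At B3LYP-D3(BJ)/def2-SVP, in electronic energy, the D3(BJ) dispersion term lowers the barrier, counted from the separated molecules, by 11.0 kcal/mol. Next in line is B3LYP/6-31G(d), with another basis set. For this step, set against B3LYP-D3(BJ)/def2-SVP, B3LYP/6-31G(d)//B3LYP-D3(BJ)/def2-SVP raises the barrier, counted from the separated molecules, by 10.5 kcal/mol (this shift includes the effect of dropping the dispersion correction); both barriers are in electronic energy in the gas phase. Then comes M06-2X/6-311+G(d,p), with another functional and another basis set. On the same saddle point, set against B3LYP-D3(BJ)/def2-SVP, M06-2X/6-311+G(d,p)//B3LYP-D3(BJ)/def2-SVP raises the barrier, counted from the separated molecules, by 4.0 kcal/mol; both barriers are in electronic energy in the gas phase.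

How high, then, are the barriers themselves? For the step as drawn, the calculation gives a barrier of 18.3 kcal/mol at B3LYP-D3(BJ)/def2-SVP in the gas phase, in electronic energy, above the separated molecules. Next comes a barrier of 29.3 kcal/mol at B3LYP/def2-SVP//B3LYP-D3(BJ)/def2-SVP in the gas phase, in electronic energy, above the separated molecules. The same saddle point then shows a barrier of 28.8 kcal/mol at B3LYP/6-31G(d)//B3LYP-D3(BJ)/def2-SVP in the gas phase, in electronic energy, above the separated molecules. The series closes with a barrier of 22.3 kcal/mol at M06-2X/6-311+G(d,p)//B3LYP-D3(BJ)/def2-SVP in the gas phase, in electronic energy, above the separated molecules.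

What remains is the other end of the path, the product set against the two starting molecules. In the same order of levels, the step opens with a -24.5 kcal/mol reaction energy at B3LYP-D3(BJ)/def2-SVP in the gas phase, in electronic energy, between the separate, relaxed molecules of the two sides. Next comes a -16.5 kcal/mol reaction energy at B3LYP/def2-SVP//B3LYP-D3(BJ)/def2-SVP in the gas phase, in electronic energy, between the separate, relaxed molecules of the two sides. The same product then shows a -15.6 kcal/mol reaction energy at B3LYP/6-31G(d)//B3LYP-D3(BJ)/def2-SVP in the gas phase, in electronic energy, between the separate, relaxed molecules of the two sides. The series closes with a -27.8 kcal/mol reaction energy at M06-2X/6-311+G(d,p)//B3LYP-D3(BJ)/def2-SVP in the gas phase, in electronic energy, between the separate, relaxed molecules of the two sides.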